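`COC[N:5]=[N+:3]=[N-:1].FC(F)(F)Oc1ccc([C:4]#[N:6])cc1`

Five reacting atoms form the ring in which the bonds change: N1, N3 and N5 from one molecule, C4 and N6 from the other. As drawn, the step reads `COC[N:5]=[N+:3]=[N-:1].FC(F)(F)Oc1ccc([C:4]#[N:6])cc1>>COC[n:5]1[n:3][n:1][n:6][c:4]1-c1ccc(OC(F)(F)F)cc1`.

As drawn, from left to right, this step is a 1,3-dipolar cycloaddition of an organic azide to a cyano group.

What are the two molecules on the left? One is methoxymethyl azide, a chain of three nitrogens, N5, N3 and N1, with the formal positive charge on the middle atom N3 and the formal negative charge on the end atom N1. The other is a benzonitrile, whose cyano group consists of C4 and N6, joined by a triple bond.

What stands on the right? One molecule, a tetrazole: a five-membered ring of four nitrogens and one carbon, drawn with no formal charges.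

Which bonds are new? Two bonds form. N5-C4 joins the substituted end of the azide to the nitrile carbon, and N1-N6 joins the negatively charged end of the azide to the nitrile nitrogen.

Which bonds are gone? As drawn, no bond breaks. N5-N3 and N3-N1, both double in the azide, are ring bonds of the tetrazole on the right, and so is C4-N6, whose triple bond is gone.

What sits at the reacting atoms? N5 bears the methoxymethyl group through its methylene carbon. C4 bears a benzene ring, and on that ring a trifluoromethoxy group stands para to C4.

The class is one in which two molecules become one; everything here is at B3LYP-D3(BJ)/def2-SVP in the gas phase, the geometries and harmonic frequencies too; both reaction energies are differences between the separate, relaxed molecules of the two sides, product side less reactant side. For this step the calculation gives a reaction energy of -34.4 kcal/mol in electronic energy and of -30.3 kcal/mol with zero-point energy: its correction is +4.1 kcal/mol. Every vibration keeps some energy even at absolute zero, its zero-point energy, and the correction is the change of that energy; where two molecules join, part of their translation and rotation turns into new vibrations, which add to the product side's zero-point energy. Class aside, over 30,156 computed steps in which two molecules become one, none larger than 28 non-hydrogen atoms, the corrections centre on a median of +4.5 kcal/mol, with four in five between +3.4 kcal/mol and +5.6 kcal/mol; for a step whose class is not counted, that gives the rule by the count of molecules: electronic reaction energy plus 4.5 kcal/mol, margin 1.1 kcal/mol. That margin comes from the classes counted, most of them cycloadditions, and holds less often outside them. Taken by itself, this class has 31 counted steps with a median correction of +4.0 kcal/mol, and +3.8 kcal/mol to +4.3 kcal/mol holds four in five; the step told here stands inside that range. The class's own rule puts the reaction energy with zero-point energy of a further step of the class at its electronic reaction energy plus 4.0 kcal/mol, margin 0.3 kcal/mol, that range's farthest reach from its median, which covers at least four in five of the counted steps; a margin here is on the correction alone, not on the reaction energy's own accuracy. On this step, by the count of molecules alone, -34.4 kcal/mol plus 4.5 kcal/mol gives -29.9 kcal/mol, which lies 0.4 kcal/mol from the computed -30.3 kcal/mol: inside the count's margin of 1.1 kcal/mol. The class's rule yields -34.4 kcal/mol plus 4.0 kcal/mol, that is -30.4 kcal/mol, and leaves 0.1 kcal/mol to the computed -30.3 kcal/mol: inside the class's margin of 0.3 kcal/mol; here the class's rule comes nearer.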